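`COC(=O)[C:3](C(C)=O)=[N+:2]=[N-:6].C[C:5]#[C:7]Br`

Two carbonyl groups sit next to the reacting carbon of the diazo compound: C3 carries a methyl ester group and an acetyl group. The alkyne carries one substituent at each end, a methyl group on C5 and a bromine atom on C7. The reaction as drawn is `COC(=O)[C:3](C(C)=O)=[N+:2]=[N-:6].C[C:5]#[C:7]Br>>COC(=O)[C@:3]1(C(C)=O)[N:2]=[N:6][C:5](C)=[C:7]1Br`. As drawn, from left to right, this step is a 1,3-dipolar cycloaddition of a diazo compound to an alkyne. In the diazo compound, C3 is bonded to the ester carbon, the acetyl carbon and N2, and it bears no hydrogen. The chain C3, N2, N6 is drawn with two double bonds, a formal positive charge on the middle atom N2 and a formal negative charge on the terminal atom N6. In the alkyne, a triple bond joins C5 and C7. Two bonds form, each between the diazo chain and the alkyne: C3-C7 joins the diazo carbon to the bromine-bearing carbon, and N6-C5 joins the terminal nitrogen to the methyl-bearing carbon. C3-N2 drops to a single bond. C7-C5 is drawn as a triple bond on the left of the arrow and as a double bond on the right. N2 and N6 are drawn with a double bond on both sides. At the saddle point, the reacting atoms C3, N2, N6, C5 and C7 form a ring of five atoms. The product is a neutral five-membered ring with no formal charges, in which C3 now bears four single bonds, to the ester group, the acetyl group, N2 and C7. Counted from the separated molecules: electronic energies, gas phase, geometries from B3LYP-D3(BJ)/def2-SVP throughout. This step's barrier reads 21.7 kcal/mol at B3LYP-D3(BJ)/def2-SVP and 27.2 kcal/mol at ωB97M-V/def2-TZVP, a move by +5.5 kcal/mol. The class's own record, 226 steps computed alike: a median move of +3.7 kcal/mol, eight of ten from +2.8 kcal/mol to +6.4 kcal/mol: this step lies inside that span. A next step of this class computed alike: its barrier at B3LYP-D3(BJ)/def2-SVP plus the class's median, give or take 2.7 kcal/mol, is what to expect at ωB97M-V/def2-TZVP: it held in eight of ten or more of these steps. For this step the sum is 25.4 kcal/mol and the barrier at ωB97M-V/def2-TZVP 27.2 kcal/mol: 1.8 kcal/mol apart, within the allowance.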